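We begin at the reactant end of the path, with every bond as the left side of this scheme draws it: `Clc1ccc([CH:3]=[N+:1]=[N-:6])cc1.C/[CH:5]=[CH:7]\C=O>>C[C@@H:5]1[C@@H:3](c2ccc(Cl)cc2)[N:1]=[N:6][C@@H:7]1C=O`. Take the left side partner by partner. In the diazo compound, C3 carries a hydrogen and a chlorophenyl group and is joined to N1, and N1 is joined to N6. You find the formal plus charge on N1 and the formal minus charge on N6. In the alkene, C5 carries a methyl group, C7 carries a carbonyl group, and the two are joined by the double bond C5-C7.

Now read the right side of the scheme. The product carries a five-membered ring. Walk round it and you meet C3, C5, C7, N6 and N1. The chlorophenyl group stays on C3, the methyl group on C5 and the carbonyl group on C7. Two bonds form, C3-C5 and N6-C7. C3-N1 drops to a single bond, and C5-C7 drops to a single bond. N1 and N6 stay joined, drawn double on both sides.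

What kind of step have you got here? The step drawn here, read from left to right, is a 1,3-dipolar cycloaddition of a diazo compound to an alkene.

You need two conventions for everything that comes. The level is B3LYP-D3(BJ)/def2-SVP in the gas phase, the energies are given in electronic energy and a barrier is counted from the complex of the two partners, unless something else is named. Bond orders are Wiberg bond orders in the IAO basis.

Keep your eyes on C3-C5 and N6-C7, the two pairs of atoms that the ring needs bonded. In the calculation, 1% of the way along the stretch of the path in which the bonds change, the electronic energy at B3LYP-D3(BJ)/def2-SVP in the gas phase lies 7.1 kcal/mol above the complex of the two partners; C3-C5 measures 2.62 Å (bond order 0.07), N6-C7 measures 2.73 Å (0.03).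

Where does the transition state lie? The transition state lies at 40% of the stretch of the path in which the bonds change.

How do C3-C5 and N6-C7 stand at that place? On the computed path, 40% of the way along the stretch of the path in which the bonds change, the electronic energy at B3LYP-D3(BJ)/def2-SVP in the gas phase lies 16.4 kcal/mol above the complex of the two partners; C3-C5 measures 2.10 Å (bond order 0.43), N6-C7 measures 2.37 Å (0.25). At the transition state the reacting atoms form a ring of five atoms, and the carbonyl group on C7 stands s-cis, its oxygen on the same side of its bond to C7 as the double bond C5-C7.

How high is the barrier? The transition state carries a 16.4 kcal/mol barrier above the complex of the two partners, in electronic energy at B3LYP-D3(BJ)/def2-SVP in the gas phase. Beside it stands a 17.8 kcal/mol barrier above the complex of the two partners, in electronic energy at ωB97M-V/def2-TZVP//B3LYP-D3(BJ)/def2-SVP in the gas phase.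

How far have the two forming bonds come at the transition state? At the transition state the two forming bonds stand, on average, at 36% of their change in bond order; under 40% counts as early and over 60% as late, so it is early; the per cent of the stretch measures something else, the place on the way. The path has a single stage.

Now move on along the path and stay with C3-C5 and N6-C7. The calculation then shows that 97% of the way along the stretch of the path in which the bonds change, the electronic energy at B3LYP-D3(BJ)/def2-SVP in the gas phase lies 8.4 kcal/mol below the complex of the two partners; C3-C5 measures 1.58 Å (bond order 0.93), N6-C7 measures 1.69 Å (0.83). The path goes on beyond the point at 97% of that stretch: the energy there is still 6.6 kcal/mol above the minimum at the product end of the path. For the whole step you get a -15.0 kcal/mol reaction energy between the minima at the two ends of the path, in electronic energy at B3LYP-D3(BJ)/def2-SVP in the gas phase. This step's reaction energy is better taken from ωB97M-V/def2-TZVP, which on the same geometries gives -25.1 kcal/mol.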